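`CC(C)/[CH:9]=[S+:5]/[O-:7].Fc1ccccc1[C:1]#[CH:3]`

Two small molecules, and the first thing I check is what sits on each reacting atom. In the sulfine, C9 carries one hydrogen and an isopropyl group, and it is double-bonded to S5. S5 carries the formal positive charge and is joined to O7, which carries the formal negative charge. In the alkyne, C3 is the terminal carbon and carries a hydrogen, while C1 carries a phenyl ring with a fluorine on the ring carbon next to the point of attachment. The reaction as drawn is `CC(C)/[CH:9]=[S+:5]/[O-:7].Fc1ccccc1[C:1]#[CH:3]>>CC(C)[C@H:9]1[S:5][O:7][CH:3]=[C:1]1c1ccccc1F`. As drawn, from left to right, this step is a 1,3-dipolar cycloaddition of a sulfine (a thiocarbonyl oxide) to an alkyne.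

Now the bookkeeping. Two bonds form: C9-C1 and O7-C3. Note which way round the alkyne goes: O7 lands on the carbon that carries hydrogen, and C9 lands on the carbon that carries the ring. Going round the new ring of five atoms, the order is C9, S5, O7, C3, C1 and back to C9. C9-S5 drops to a single bond. C1-C3 goes from triple to double in the drawing, and it is the only double bond in the new ring. The formal charges on S5 and O7 are gone in the product, C3 keeps its hydrogen, and C9 is a stereocentre as drawn.

The drawing stops there, and the calculation takes over. In this account, what follows is electronic energy at B3LYP-D3(BJ)/def2-SVP in the gas phase wherever nothing else is named, with each barrier counted from the complex of the two partners. Also, bond orders are Wiberg bond orders in the IAO basis. The path has a single stage.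

I watch the two pairs of atoms that end up bonded, C9 with C1 and O7 with C3. For these, at 3% of the stretch of the path in which the bonds change the electronic energy at B3LYP-D3(BJ)/def2-SVP in the gas phase is 8.5 kcal/mol above the complex of the two partners, with C9-C1 at 2.73 Å (bond order 0.05), O7-C3 at 2.38 Å (0.09).

Where on the path does the transition state lie? The transition state lies at 37% of the stretch of the path in which the bonds change. Judged by how far the bond changes have come, the transition state is early.

How high is the climb to it? The calculation gives a barrier of 17.8 kcal/mol in electronic energy above the complex of the two partners at B3LYP-D3(BJ)/def2-SVP in the gas phase. Beside it stands a barrier of 26.0 kcal/mol in electronic energy above the complex of the two partners at ωB97M-V/def2-TZVP//B3LYP-D3(BJ)/def2-SVP in the gas phase.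

Back to the same two pairs, C9 with C1 and O7 with C3, on the far side of the transition state: here at 97% of the stretch of the path in which the bonds change the electronic energy at B3LYP-D3(BJ)/def2-SVP in the gas phase is 35.3 kcal/mol below the complex of the two partners, with C9-C1 at 1.66 Å (bond order 0.93), O7-C3 at 1.38 Å (1.06).

The point at 97% of that stretch is not the path's end: its energy stands 22.6 kcal/mol above the minimum at the product end of the path. Over the whole step the calculation finds a reaction energy in electronic energy between the minima at the two ends of the path at B3LYP-D3(BJ)/def2-SVP in the gas phase that comes to -57.9 kcal/mol. Oxidised sulfur needs a larger basis than def2-SVP. This step's reaction energy is better taken from ωB97M-V/def2-TZVP, which on the same geometries gives -48.0 kcal/mol.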